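Groups at the reacting atoms, as drawn in `N#C[C:2](=[CH2:6])[CH-:8][N+:9]#[C:4]c1cccc(F)c1>>N#C[C:2]1=[CH:8][N:9]=[C:4](c2cccc(F)c2)[CH2:6]1`: C4 carries a meta-fluorophenyl group, C2 a cyano group, C8 one hydrogen and C6 two hydrogens. As drawn, from left to right, this step is a 1,5-electrocyclisation of a C-vinyl nitrile ylide. The reactant `[CH2:6]=[C:2](C#N)[CH-:8][N+:9]#[C:4]c1cccc(F)c1` is an open chain with two formal charges, the negative one on C8 and the positive one on N9. Along that chain, C6 is a methylene end double-bonded to C2; C2 has a single bond to C8; C8 has a single bond to N9; N9 has a triple bond to C4. The product `N#C[C:2]1=[CH:8][N:9]=[C:4](c2cccc(F)c2)[CH2:6]1` is a neutral five-membered ring holding one nitrogen, with the ring atoms running C2, C8, N9, C4, C6. C4-C6 is the new bond and closes the ring; no bond breaks as drawn. C2-C6 drops to a single bond, which leaves C6 a ring methylene flanked by the cyano-bearing C2 and the aryl-bearing C4. C8-C2 rises to a double bond. C4-N9 is a double bond in the product. C4 now has three neighbours: N9, C6 and the aryl carbon. The energies are electronic, in the gas phase; reaction energies are differences between the reactant and the product, each at its lowest located minimum; both levels are run on one set of geometries, from B3LYP-D3(BJ)/def2-SVP. From B3LYP-D3(BJ)/def2-SVP to ωB97M-V/def2-TZVP this step's reaction energy goes from -46.7 kcal/mol to -53.8 kcal/mol; the shift is -7.1 kcal/mol. Over 145 counted steps of this class, the shift has its median at -8.9 kcal/mol; -9.8 kcal/mol to -7.4 kcal/mol holds eight of ten; this step, one of those counted, lies over that span. As to a further step of the class, the class's rule gives that step's reaction energy at ωB97M-V/def2-TZVP as the one at B3LYP-D3(BJ)/def2-SVP less 8.9 kcal/mol, usually to within 1.5 kcal/mol, as far as that span reaches from the median; it is the shift's spread that the margin measures: how near either level comes to the true value is another matter. On this step: -46.7 kcal/mol less 8.9 kcal/mol gives -55.6 kcal/mol, against -53.8 kcal/mol at ωB97M-V/def2-TZVP; the two values lie 1.8 kcal/mol apart, outside the margin; if the 8.9 kcal/mol is left out, the gap comes to 7.1 kcal/mol.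

How often such an estimate holds was counted on some computed cases of the class; for further cases it may hold less often.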